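`O[C:4]1=[CH:3]C[C:9](O)=[CH:8]N1`

Let us draw the ring of atoms in which the bonds change: C4, C3, C9 and C8, four reacting atoms closing on one another at the saddle point. We start from `O[C:4]1=[CH:3]C[C:9](O)=[CH:8]N1`. As drawn, this is a six-membered ring holding one nitrogen and one methylene group. C4 carries a hydroxyl group and is doubly bonded to C3; C9 carries the other hydroxyl group and is doubly bonded to C8. The methylene group links C3 to C9, and the nitrogen links C8 to C4.

Now we reach across that ring. C4-C8 forms and C9-C3 forms, two new bonds in the same step. C4-C3 drops to a single bond, and C9-C8 drops to a single bond as well. What we arrive at is `O[C:4]12N[CH:8]1[C:9]1(O)C[CH:3]21`. In the product the nitrogen sits with C4 and C8 in a three-membered ring, and the methylene group sits with C3 and C9 in another one.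

How high is the climb to such a saddle point, and where does the product lie against the starting ring? Before any energy goes on the board, we fix our convention: what follows is electronic energy at B3LYP-D3(BJ)/def2-SVP in the gas phase wherever nothing else is named, with each barrier counted from the minimum at the reactant end of the path. For the climb, the optimised structures yield a 98.6 kcal/mol barrier in electronic energy above the minimum at the reactant end of the path at B3LYP-D3(BJ)/def2-SVP in the gas phase. Across the whole step we write down a reaction energy of 74.7 kcal/mol in electronic energy between the minima at the two ends of the path at B3LYP-D3(BJ)/def2-SVP in the gas phase.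

How far does the number depend on the level we name beside it? We keep the same geometries and begin by taking out the dispersion term, which leaves us with a 98.1 kcal/mol barrier in electronic energy above the minimum at the reactant end of the path at B3LYP/def2-SVP//B3LYP-D3(BJ)/def2-SVP in the gas phase. Put as a shift, at B3LYP-D3(BJ)/def2-SVP, in electronic energy, the D3(BJ) dispersion term moves the barrier, counted from the minimum at the reactant end of the path, by 0.5 kcal/mol, which counts as about the same.

Next on the board comes a 95.1 kcal/mol barrier in electronic energy above the minimum at the reactant end of the path at M06-2X/def2-TZVP//B3LYP-D3(BJ)/def2-SVP in the gas phase. In the shift column, set against B3LYP-D3(BJ)/def2-SVP, M06-2X/def2-TZVP//B3LYP-D3(BJ)/def2-SVP lowers the barrier, counted from the minimum at the reactant end of the path, by 3.5 kcal/mol, both in electronic energy in the gas phase. The step as a whole carries a reaction energy of 66.1 kcal/mol in electronic energy between the minima at the two ends of the path at M06-2X/def2-TZVP//B3LYP-D3(BJ)/def2-SVP in the gas phase.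

The remaining level supplies a 93.0 kcal/mol barrier in electronic energy above the minimum at the reactant end of the path at ωB97M-V/def2-TZVP//B3LYP-D3(BJ)/def2-SVP in the gas phase. For the two ends of the path we note a reaction energy of 66.6 kcal/mol in electronic energy between the minima at the two ends of the path at ωB97M-V/def2-TZVP//B3LYP-D3(BJ)/def2-SVP in the gas phase. As for its shift, set against B3LYP-D3(BJ)/def2-SVP, ωB97M-V/def2-TZVP//B3LYP-D3(BJ)/def2-SVP lowers the barrier, counted from the minimum at the reactant end of the path, by 5.5 kcal/mol, both in electronic energy in the gas phase.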